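The forecaster pictured a four-centre addition of a single bond to a double bond when it saw the two structures. Let us put them on the board ourselves. One reactant is `C[N:8](N)[CH3:7]`, where the methyl carbon C7 hangs on the nitrogen N8, and N8 also carries a second methyl group and an amino group. The other reactant is `N/[CH:1]=[CH:2]\N`, where C1 and C2 share the double bond and each bears an amino group. The product is `C[N:8](N)[C@H:2](N)[C@H:1](N)[CH3:7]`. Between these pictures C7-N8 breaks, C7-C1 forms and N8-C2 forms, and the four reacting atoms make up a ring of four at the saddle point.

Now the reasoning that goes with that drawing. The forecaster reasoned that the methyl group would have to be partly detached from nitrogen before it could bind to its new carbon. It thought that the nitrogen would have to begin bonding while the double bond was still largely intact, so that much bond breaking would be paid for before any bonding was recovered. The forecaster judged that the amino groups on the alkene and on the nitrogen would make matters worse. It concluded that the barrier should be very high. The forecaster assumed an addition that releases energy, which should pull the transition state toward the reactants, but it argued that the difficulty of the four-centre shift would leave the transition state central. It pictured the migrating methyl carbon between its two partners, with the breaking bond to nitrogen stretched and the forming bond to carbon expected to be somewhat longer than that.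

We turn to the geometry. At the saddle point the calculation gives lengths of 2.45 Å for C7-C1 and 1.59 Å for N8-C2 and 1.99 Å for C7-N8 at the transition state. For the electronic side we need a convention: the charges are IAO charges and the bond orders are of Wiberg's kind, in the IAO basis, at B3LYP-D3(BJ)/def2-SVP on the data set's geometries. On how far each has come: C7-C1 has made 41% of its change in bond order at the transition state, and N8-C2 has made 79% of its change in bond order. For the bond that gives up the methyl group, C7-N8 has made 54% of its change in bond order. The calculation also gives C2-C1 with a bond order of 1.08. The guess of much bond breaking before any bonding, with the double bond largely intact, does not hold at the saddle point: N8-C2 is further along than C7-N8, and C2-C1 is nearly single. Over the whole ring, the three forming and breaking bonds have made 58% of their change in bond order on average. On the two carbons that meet, we find a charge of -0.35 e on C7 and a charge of -0.30 e on C1.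

Next we ask how high this four-membered arrangement stands. The convention is this: barriers are counted from the separate reactants, each as the data set optimised it on its own; unless something else is named they are given in electronic energy, in the gas phase, at B3LYP-D3/TZVP. The RGD1 data set reports no path followed from this saddle point at a DFT level; it assigned the saddle point to this reaction with a trained classifier; the energies, at B3LYP-D3/TZVP, are the set's own, and the bond orders and charges are ours, at B3LYP-D3(BJ)/def2-SVP on the set's geometries. The calculation gives a barrier in electronic energy at B3LYP-D3/TZVP in the gas phase (above the separate reactants, each as the data set optimised it on its own) that comes to 74.2 kcal/mol. For the balance of the two sides it gives a reaction energy in electronic energy at B3LYP-D3/TZVP in the gas phase (between the molecules of the two sides, each as the data set optimised it on its own) that comes to -18.2 kcal/mol. For the way back it gives a reverse barrier of 92.4 kcal/mol in electronic energy at B3LYP-D3/TZVP in the gas phase (above the product as the data set optimised it on its own).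

Now we go down the board item by item. On the height: the blind forecast of 58.0 kcal/mol for the barrier in electronic energy at B3LYP-D3/TZVP in the gas phase (above the separate reactants, each as the data set optimised it on its own) came out 16.2 kcal/mol too low. On the look of the saddle point: the blind forecast that the transition state would be central holds: the saddle point is central. On the new carbon-carbon contact: the blind forecast of 2.15 Å for C7-C1 at the transition state came out 0.30 Å too short. On the bond that the methyl group gives up: the forecast of 1.98 Å for C7-N8 came out 0.01 Å too short, which counts as a hit.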